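The reaction as drawn is `CC(=O)OC[C:9]#[N+:2][CH-:7][C:4](C#N)=[CH2:8]>>CC(=O)OC[C:9]1=[N:2][CH:7]=[C:4](C#N)[CH2:8]1`. On the left, C9 carries the acetoxymethyl group and is triply bonded to N2, which holds the formal positive charge. N2 is joined to C7, a carbon with one hydrogen and the formal negative charge. C7 is joined to C4, and C4 bears the cyano group and the methylene end, C8. The atoms therefore form an open chain from C9 through N2, C7 and C4 to C8. The acetoxymethyl group sits on one end of that chain, and the cyano group sits on the atom next to the other end.

On the right the two ends are joined: C9-C8 forms, and a five-membered ring closes, with one nitrogen and four carbons. C7-C4 rises to a double bond, C4-C8 drops to a single bond, and C9-N2, triple on the left, is drawn double on the right. One bond forms and none breaks as drawn. As drawn, from left to right, this step is a 1,5-electrocyclisation of a C-vinyl nitrile ylide.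

The saddle point and the minima on both sides of it were optimised at B3LYP-D3(BJ)/def2-SVP. The other three levels, B3LYP-D3(BJ)/def2-TZVP, M06-2X/6-311+G(d,p) and M06-2X/6-31G(d), are single points on those same geometries. For anyone planning around this ring closure, a few things are open. How high is the barrier? How far does that number differ from one level to another? And how much energy does the closed ring give back?

The setting, unless another is named: electronic energy, B3LYP-D3(BJ)/def2-SVP, the gas phase, with a barrier measured from the reactant at its lowest located minimum.

Start with the level that shares its functional with the geometry's own: set against B3LYP-D3(BJ)/def2-SVP, B3LYP-D3(BJ)/def2-TZVP//B3LYP-D3(BJ)/def2-SVP moves the barrier, counted from the reactant at its lowest located minimum, by 0.2 kcal/mol: the two values count as about the same; both barriers are in electronic energy in the gas phase. Next in line is the first of the two levels built on another functional: set against B3LYP-D3(BJ)/def2-SVP, M06-2X/6-311+G(d,p)//B3LYP-D3(BJ)/def2-SVP moves the barrier, counted from the reactant at its lowest located minimum, by 0.4 kcal/mol: the two values count as about the same; both barriers are in electronic energy in the gas phase. Then comes the remaining level, with a different basis set: set against B3LYP-D3(BJ)/def2-SVP, M06-2X/6-31G(d)//B3LYP-D3(BJ)/def2-SVP moves the barrier, counted from the reactant at its lowest located minimum, by 0.2 kcal/mol: the two values count as about the same; both barriers are in electronic energy in the gas phase.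

With the shifts in hand, the barriers themselves come in the same order, headed by the geometry's own level. The barrier in electronic energy above the reactant at its lowest located minimum in the gas phase, always with the saddle point and the minima on both sides as optimised at B3LYP-D3(BJ)/def2-SVP, comes to 12.7 kcal/mol at B3LYP-D3(BJ)/def2-SVP, 12.5 kcal/mol at B3LYP-D3(BJ)/def2-TZVP, 13.1 kcal/mol at M06-2X/6-311+G(d,p) and 12.9 kcal/mol at M06-2X/6-31G(d).

Now the closed ring against the open chain. The geometry's own level gives a reaction energy of -41.1 kcal/mol between the reactant and the product, each at its lowest located minimum, in electronic energy at B3LYP-D3(BJ)/def2-SVP in the gas phase. The second level comes with a reaction energy of -40.2 kcal/mol between the reactant and the product, each at its lowest located minimum, in electronic energy at B3LYP-D3(BJ)/def2-TZVP//B3LYP-D3(BJ)/def2-SVP in the gas phase. The third level returns a reaction energy of -46.8 kcal/mol between the reactant and the product, each at its lowest located minimum, in electronic energy at M06-2X/6-311+G(d,p)//B3LYP-D3(BJ)/def2-SVP in the gas phase. The fourth has a reaction energy of -48.8 kcal/mol between the reactant and the product, each at its lowest located minimum, in electronic energy at M06-2X/6-31G(d)//B3LYP-D3(BJ)/def2-SVP in the gas phase.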